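I start with the drawing: `C/[N:3]=[CH:7]/[O:5][c:4]1ccc(-c2cccc(C#N)c2)cn1>>C[N:3]([CH:7]=[O:5])[c:4]1ccc(-c2cccc(C#N)c2)cn1`. On the left, N3 carries a methyl group and a double bond to C7. C7 carries one hydrogen and O5. O5 sits on C4. C4 belongs to a pyridine ring and stands right next to the ring nitrogen. Further round that ring hangs a cyanophenyl group. On the right, N3 is bonded to the methyl group, to C7 and to C4, and O5 is double-bonded to C7. So C4-N3 forms and C4-O5 breaks. The step drawn here, read from left to right, is a Chapman rearrangement.

Now I set down what one would expect from these structures. The forecaster pictured N3 attacking C4 while O5 departs from that same carbon. It reasoned that the ring nitrogen and the cyanophenyl group would make C4 a good electrophile. It expected the ring to absorb charge during the attack. It expected N3 to reach C4 first, and C4-N3 to be largely formed before C4-O5 stretched. The path should therefore run in two stages, an addition-like stage and then an elimination-like stage. The transition state should lie roughly midway between the two ends. It expected the aryl ring to rotate out of conjugation, and it reasoned that this would add to the barrier.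

Now I walk the path. Unless the sentence names something else, read every energy as electronic energy at B3LYP-D3(BJ)/def2-SVP in the gas phase and every barrier as measured from the minimum at the reactant end of the path. The bond orders are of Wiberg's kind, in the IAO basis. I fix on C4 and its two partners, N3 and O5. At 1% of the stretch of the path in which the bonds change, the electronic energy at B3LYP-D3(BJ)/def2-SVP in the gas phase is 18.6 kcal/mol above the minimum at the reactant end of the path, with C4-N3 at 2.23 Å (bond order 0.06), C4-O5 at 1.41 Å (0.91).

Where does the transition state lie? The transition state comes at 33% of the stretch of the path in which the bonds change. On its position, the blind forecast that the transition state would be central holds: judged by how far the bond changes have come at the transition state, 44% on average (under 40% early, over 60% late), the transition state is central; the per cent of the stretch says where it lies on the way, which is another measure.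

Do C4-N3 and C4-O5 change together or one after the other? The blind forecast that C4-N3 would change before C4-O5 along the path does not hold: along the path C4-N3 and C4-O5 change together. C4-N3 has made half of its change by 35% of the stretch of the path in which the bonds change; C4-O5 has made half of its change by 37% of that stretch. The blind forecast that the path would run in two stages does not hold: the path runs in one stage.

How high is the climb? The calculation gives a 39.1 kcal/mol barrier at ωB97M-V/def2-TZVP//B3LYP-D3(BJ)/def2-SVP in the gas phase, in electronic energy, above the minimum at the reactant end of the path. Beside it stands a 37.6 kcal/mol barrier at B3LYP-D3(BJ)/def2-SVP in the gas phase, in electronic energy, above the minimum at the reactant end of the path. The blind forecast of 31.0 kcal/mol for the barrier in electronic energy above the minimum at the reactant end of the path at B3LYP-D3(BJ)/def2-SVP in the gas phase came out 6.6 kcal/mol too low.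

Past the saddle, I read C4-N3 and C4-O5 once more. At 98% of the stretch of the path in which the bonds change, the electronic energy at B3LYP-D3(BJ)/def2-SVP in the gas phase is 13.1 kcal/mol below the minimum at the reactant end of the path, with C4-N3 at 1.43 Å (bond order 0.96), C4-O5 at 2.59 Å (0.01). At 98% of that stretch the path is not yet at its end: the energy there lies 12.0 kcal/mol above the minimum at the product end of the path. The step comes out with a -25.1 kcal/mol reaction energy at B3LYP-D3(BJ)/def2-SVP in the gas phase, in electronic energy, between the minima at the two ends of the path.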